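When `[CH2-]/[N+](C)=C/C` meets `CC#Cc1ccccn1`, which carbon of the triple bond ends up bonded to which carbon of the other molecule?

Let us start with the labelled structures and see what sits on each reacting atom. In `C/[N+:5]([CH2-:6])=[CH:7]\C`, N5 carries a methyl group and a formal positive charge, and it links two carbons. C6 is a methylene end with a formal negative charge. C7 bears one hydrogen and a methyl group, and it is double-bonded to N5. In `C[C:8]#[C:2]c1ccccn1`, C8 and C2 share the triple bond. C8 carries a methyl group, and C2 carries the pyridine ring, attached through the ring carbon next to the ring nitrogen.

C6 and C7 each need a new bond to the alkyne, and there are two ways to pair them. Path 1 is drawn as `C/[N+:5]([CH2-:6])=[CH:7]\C.C[C:8]#[C:2]c1ccccn1>>C[N:5]1[CH2:6][C:2](c2ccccn2)=[C:8](C)[C@H:7]1C`: C7-C8 forms and C6-C2 forms. Path 2 is drawn as `C/[N+:5]([CH2-:6])=[CH:7]\C.C[C:8]#[C:2]c1ccccn1>>C[N:5]1[CH2:6][C:8](C)=[C:2](c2ccccn2)[C@@H:7]1C`: C7-C2 forms and C6-C8 forms. Each product has a ring of five atoms, made up of N5, C6, C7, C8 and C2, and each keeps a double bond between C8 and C2. On both paths C7-N5 drops to a single bond. The products differ in their neighbours. Path 1 puts the carbon with the pyridine ring beside C6, whereas path 2 puts it beside C7.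

We will need two measures along the way, and the bond orders are of Wiberg's kind, in the IAO basis and the charges are IAO charges, at B3LYP-D3(BJ)/def2-SVP. Three questions are now open. How far has each new bond come at its transition state? Which pairing has the lower barrier? How do the charges on the reacting carbons compare between the two transition states?

Take path 1, where the reacting atoms form a ring of five atoms at the transition state, as they do on path 2. Here C7-C8 has made 20% of its change in bond order at the transition state of path 1, and C6-C2 has made 13% of its change in bond order. Turning to path 2, C7-C2 has made 8% of its change in bond order at the transition state of path 2, and C6-C8 has made 17% of its change in bond order. As for the position along each path, the transition state is early in both paths.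

Now for the barriers, which both paths count from the same pair of molecules. Throughout, energies are given in electronic energy at ωB97M-V/def2-TZVP//B3LYP-D3(BJ)/def2-SVP in the gas phase and a barrier is counted from the separated molecules, unless something else is named. In the calculation, from path 1 to path 2 the barrier in electronic energy above the separated molecules at ωB97M-V/def2-TZVP//B3LYP-D3(BJ)/def2-SVP in the gas phase goes down by 2.3 kcal/mol, from -2.2 kcal/mol to -4.5 kcal/mol. Setting the two paths side by side, path 2 is favoured over path 1, of the paths computed. What about the two ring products? Here the reaction energy in electronic energy between the separate, relaxed molecules of the two sides at ωB97M-V/def2-TZVP//B3LYP-D3(BJ)/def2-SVP in the gas phase on path 1, -92.4 kcal/mol, and that on path 2, -92.4 kcal/mol, are about the same.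

That leaves the charges. At the carbon bearing the methyl group, the charge on C7 at the transition state of path 1, -0.14 e, is more negative than that at the transition state of path 2, -0.11 e. At the methylene end, the charge on C6 at the transition state of path 1, -0.29 e, is more positive than that at the transition state of path 2, -0.33 e. The alkyne carbons on path 1 show C8 with a charge of -0.06 e at the transition state of path 1 and C2 with a charge of -0.09 e. Those on path 2 show C2 with a charge of -0.10 e at the transition state of path 2 and C8 with a charge of -0.04 e.

There is one further pair of barriers to set beside the first, and the barrier in electronic energy above the separated molecules at B3LYP-D3(BJ)/def2-SVP in the gas phase on path 2, -8.7 kcal/mol, is lower than that on path 1, -5.7 kcal/mol.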